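How high is the barrier of this step, and what does its transition state look like, when all I start from is the drawing?

Let us begin with what the forecaster could see, and what not. It could see the structures, the bonds that change, the level and the medium; it could see no number of the calculation. Here is the step as it stood in front of the forecaster: `C[CH:6]=[N+:3]=[N-:7].CCOC(=O)[CH:1]=[C:5](C)C>>CCOC(=O)[C@H:1]1[N:7]=[N:3][C@H:6](C)[C:5]1(C)C`. The step drawn here, read from left to right, is a 1,3-dipolar cycloaddition of a diazo compound to an alkene. Of the two molecules, partner A is `C[CH:6]=[N+:3]=[N-:7]`, which bears N3, C6 and N7, and partner B is `CCOC(=O)[CH:1]=[C:5](C)C`, which bears C1 and C5.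

Read the drawing atom by atom with me. C5 bears two methyl groups and C6 bears one methyl group. C1 bears the ester group and a hydrogen. Two bonds form, C6-C5 and N7-C1, and they close a ring of five atoms: C1, N7, N3, C6 and C5. C5-C1 drops to a single bond, and so does C6-N3. The product keeps a double bond between the two nitrogens.

From there the forecaster reasoned toward the barrier. It reasoned that C6 would be the nucleophilic end of partner A. It reasoned that the electrophilic site of partner B would be C5, the carbon remote from the ester group. The forecaster expected the ester group to keep the reaction feasible. It also expected the two methyl groups on C5 to work against a low barrier. It thought they would donate electron density into the alkene and blunt its electrophilicity. It reasoned that C6, with its own methyl group, would meet real hindrance at C5. The forecaster concluded that the barrier would sit above that of the same ester without the methyl groups on C5.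

The same reasoning reached the geometry. The forecaster expected both forming bonds to stay long at the transition state. It expected C6-C5 to be the shorter of the two distances there. It concluded that the transition state would sit well before the midpoint and would be early.

Now to the calculation. Unless something else is named, barriers are counted from the separated molecules and given in electronic energy, in the gas phase, at B3LYP-D3(BJ)/def2-TZVP//B3LYP-D3(BJ)/def2-SVP. The path runs in one stage. As for the height of the climb, one set of structures, the saddle point and the minima on both sides as optimised at B3LYP-D3(BJ)/def2-SVP, gives a barrier in electronic energy above the separated molecules in the gas phase of 10.0 kcal/mol at B3LYP-D3(BJ)/def2-SVP, 11.1 kcal/mol at M06-2X/6-31G(d), 9.6 kcal/mol at PBE0-D3(BJ)/def2-SVP, 11.5 kcal/mol at PBE0-D3(BJ)/def2-TZVP and 12.7 kcal/mol at B3LYP-D3(BJ)/def2-TZVP. The blind forecast of 15.5 kcal/mol for the barrier in electronic energy above the separated molecules at B3LYP-D3(BJ)/def2-TZVP//B3LYP-D3(BJ)/def2-SVP in the gas phase was 2.8 kcal/mol too high. For the whole step the calculation has a -23.4 kcal/mol reaction energy between the separate, relaxed molecules of the two sides, in electronic energy at B3LYP-D3(BJ)/def2-TZVP//B3LYP-D3(BJ)/def2-SVP in the gas phase. Turning to the frontier orbitals of the two molecules, the gap from the HOMO of partner A to the LUMO of partner B at B3LYP-D3(BJ)/def2-SVP, 4.6 eV, is smaller than the gap from the HOMO of partner B to the LUMO of partner A at B3LYP-D3(BJ)/def2-SVP, 5.9 eV.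

Next comes the saddle point itself. The optimised structure has C6-C5 measuring 2.17 Å at the transition state. The forecast of 2.28 Å for C6-C5 was 0.11 Å too long, which counts as a hit. The other new bond has N7-C1 measuring 2.41 Å. The forecast of 2.52 Å for N7-C1 was 0.11 Å too long, which counts as a hit. In the product the two new bonds stand at C6-C5 measuring 1.55 Å at the product end of the path and N7-C1 measuring 1.50 Å.

Distances are one measure, and bond orders are another. By bond order is meant the Wiberg bond order in the IAO basis, by charge the IAO charge, at B3LYP-D3(BJ)/def2-SVP. The saddle point carries a bond order of 0.39 for C6-C5 at the transition state and a bond order of 0.23 for N7-C1. Among the bonds already present, the computed structure has a bond order of 1.24 for C6-N3, a bond order of 1.44 for C5-C1 and a bond order of 2.32 for N3-N7. Charge moves between the molecules as well: partner A has given up 0.16 e of charge at the transition state, and partner B has taken up 0.16 e of charge at the transition state.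

Now count the progress of each new bond. C6-C5 has covered 41% of the way to its product bond order at the transition state, and N7-C1 has covered 24% of the way to its product bond order. The two forming bonds have made 33% of their change in bond order on average. On the look of the transition state, the blind forecast that the transition state would be early holds: this is an early transition state. With the geometries unchanged, a better level, ωB97M-V/def2-TZVP, gives this step a reaction energy of -35.8 kcal/mol.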